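The forecaster could see two drawn molecules, the product, and the list of bonds that change; it could see no geometry of the saddle point and no energy. The reaction as drawn is `C[CH:1]1OC(N)[C:4]1=O.[NH3:5]>>C[CH2:1]OC(N)[C:4](=O)[NH2:5]`. To fix the names, partner A is `[NH3:5]`, which bears N5 and H5, and partner B is `C[CH:1]1OC(N)[C:4]1=O`, which bears C1 and C4. Partner B is a four-membered ring made of C1, the ring oxygen, the carbon that carries the amino group, and the carbonyl carbon C4. C1 also carries a methyl group. In the step, C4-N5 forms and C1-H5 forms, while N5-H5 breaks and C1-C4 breaks. The ring opens, and the product is an open chain with an amide at C4 and an ethyl group on the oxygen. The reacting atoms C1, C4, N5 and H5 form a ring of four atoms at the transition state.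

From these drawings the forecaster reasoned that the price would be set by the hydrogen, which it pictured crossing from nitrogen to a carbon inside a cramped cyclic array. It reasoned that the nitrogen would have to attack the carbonyl carbon while still holding the hydrogen that leaves. The receiving carbon, in the forecaster's view, would have no lone pair to help. A costly barrier was therefore expected. The forecaster thought that the opening of the small ring and the change of a ketone into an amide would bring the barrier down somewhat. The forecaster argued that a reaction giving off this much energy should not have a late transition state. It pictured the hydrogen roughly midway and expected a central one. The new bond to hydrogen was expected to be stretched well beyond its final length. The new bond to nitrogen was expected to be clearly longer than a finished amide bond.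

Now to what the calculation holds, beginning with geometry. At the saddle point the optimised structure has C1-H5 measuring 1.69 Å at the transition state, against C1-H5 measuring 1.10 Å at the product end of the path. The blind forecast of 1.50 Å for C1-H5 at the transition state is 0.19 Å shorter than the calculated value. The bond from nitrogen to the carbonyl carbon comes next: the same structure shows C4-N5 measuring 1.56 Å, and the path ends with C4-N5 measuring 1.35 Å at the product end of the path. On this length, the blind forecast of 1.60 Å for C4-N5 at the transition state is 0.04 Å longer than the calculated value and counts as a hit. The two bonds that break are found as N5-H5 measuring 1.15 Å and C1-C4 measuring 2.20 Å.

How far has each bond come? A word on the measures: charges are IAO charges and bond orders are Wiberg bond orders in the IAO basis, at B3LYP-D3(BJ)/def2-SVP. By bond order, C4-N5 stands at 62% of its change in bond order at the transition state, and C1-C4 stands at 70% of its change in bond order. For the two bonds to the hydrogen, C1-H5 stands at 24% of its change in bond order, and N5-H5 stands at 37% of its change in bond order. By both length and bond order, the hydrogen lies nearer to N5 than the roughly midway position that the forecaster pictured. Over the whole set, the four forming and breaking bonds have made 48% of their change in bond order on average. As for where the saddle point lies, the blind forecast that the transition state would be central holds: this is a central transition state.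

Electrons move between the molecules as well: partner A has given up 0.38 e of charge at the transition state. On C1 the calculation puts 0.05 e on C1 at the reactant end of the path and -0.23 e on C1 at the transition state.

What remains is the height of the climb. The convention is this: barriers are counted from the separated molecules; unless something else is named they are given in electronic energy, in the gas phase, at ωB97M-V/def2-TZVP//B3LYP-D3(BJ)/def2-SVP. Bending the two molecules into their saddle-point shapes has its own price, and the electronic distortion energy of partner A at B3LYP-D3(BJ)/def2-SVP in the gas phase, 12.7 kcal/mol, is smaller than that of partner B, 58.8 kcal/mol. Set against that stands an electronic interaction energy of -28.7 kcal/mol between the two distorted partners at the transition state at B3LYP-D3(BJ)/def2-SVP in the gas phase. With the functional used for the geometry, the result is a 42.9 kcal/mol barrier in electronic energy above the separated molecules at B3LYP-D3(BJ)/def2-SVP in the gas phase. A second functional yields a 49.7 kcal/mol barrier in electronic energy above the separated molecules at M06-2X/def2-TZVP//B3LYP-D3(BJ)/def2-SVP in the gas phase. The reference treatment arrives at a 51.1 kcal/mol barrier in electronic energy above the separated molecules at ωB97M-V/def2-TZVP//B3LYP-D3(BJ)/def2-SVP in the gas phase. The blind forecast of 47.0 kcal/mol for the barrier in electronic energy above the separated molecules at ωB97M-V/def2-TZVP//B3LYP-D3(BJ)/def2-SVP in the gas phase lies 4.1 kcal/mol under the calculated value.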